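`FC(F)(F)[C:9](=[NH:4])[O:2][CH2:5]/[CH:7]=[CH:3]/c1ccco1`

On the imidate carbon C9 sits a trifluoromethyl group, beside a double bond to N4, which carries one hydrogen, and a single bond to O2. O2 is bonded to the methylene carbon C5, and C5 is joined to C7, a carbon with one hydrogen. C7 is double-bonded to C3, and C3 carries one hydrogen and a furan ring, attached through the ring carbon next to the furan oxygen. The step as drawn is `FC(F)(F)[C:9](=[NH:4])[O:2][CH2:5]/[CH:7]=[CH:3]/c1ccco1>>FC(F)(F)[C:9]([NH:4][C@@H:3](c1ccco1)[CH:7]=[CH2:5])=[O:2]`. The step drawn here, read from left to right, is a [3,3]-sigmatropic rearrangement of an allylic imidate to an amide (the Overman type).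

The starting material is one open chain, and the atoms that react run along it in the line N4, C9, O2, C5, C7, C3. The two ends of that line are N4 and C3, and a new bond forms between them: N4-C3. At the middle of the line, O2-C5 breaks. The other four bonds of the line change order. C9-O2 rises to a double bond and N4-C9 drops to a single bond. C5-C7 rises to a double bond and C7-C3 drops to a single bond. At the transition state these six reacting atoms form a ring, in a chair shape. No hydrogen changes its place anywhere in the step. The product is a trifluoroacetamide with a new terminal vinyl group, and C3, an alkene carbon in the starting material, is now a stereocentre bearing the amide nitrogen, the furan ring, the vinyl group and one hydrogen.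

The geometries come from B3LYP-D3(BJ)/def2-SVP; the barriers, electronic energies in the gas phase, count from the reactant at its lowest located minimum. From M06-2X/def2-TZVP to ωB97M-V/def2-TZVP this step's barrier goes from 40.2 kcal/mol to 37.3 kcal/mol: by -2.9 kcal/mol. Eight of ten of the 85 steps of its class computed alike show a move between -3.0 kcal/mol and -1.4 kcal/mol, with a median of -2.1 kcal/mol: this step lies inside that span. In eight of ten or more of these steps the class's median, added to the barrier at M06-2X/def2-TZVP, gave the barrier at ωB97M-V/def2-TZVP to within 0.9 kcal/mol: on a next step of the class computed alike allow for that much. On this step itself 40.2 kcal/mol with the median added gives 38.1 kcal/mol, 0.8 kcal/mol from the 37.3 kcal/mol at ωB97M-V/def2-TZVP: within that allowance; with nothing added the two barriers lie 2.9 kcal/mol apart; this step is itself among the 85 steps counted.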